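Question: in the rearrangement `C[C:3](C)(/[N:6]=[N:5]\[C-:2]=[NH2+])[CH3:8]>>C[C:3](C)=[N:6]/[N:5]=[C:2](/N)[CH3:8]`, which bonds change, what does the saddle point look like, and how high is the barrier?

The answer begins with the drawn structures. In the reactant `C[C:3](C)(/[N:6]=[N:5]\[C-:2]=[NH2+])[CH3:8]`, C3 is a quaternary carbon that carries three methyl groups, one of them C8, and the nitrogen N6. N6 is drawn with a double bond to N5, and N5 is bonded to C2. C2 bears a formal negative charge and is drawn with a double bond to a nitrogen that holds two hydrogens and a formal positive charge. In the product `C[C:3](C)=[N:6]/[N:5]=[C:2](/N)[CH3:8]` no formal charges are drawn, the methyl group C8 sits on C2, and an amino group is the other substituent of C2. Two sigma bonds therefore change: C8-C2 forms and C8-C3 breaks. In the drawing, C3-N6 and C2-N5 rise to double bonds, and N5-N6 and the bond from C2 to the amino nitrogen drop to single bonds. The atoms C8, C3, N6, N5 and C2 make up a ring of five atoms at the transition state.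

What would one expect from these structures alone? The forecaster pictured C2 as a nucleophilic carbon that attacks the methyl carbon while its bond to C3 stretches. The forecaster reasoned that a charge-separated reactant giving a neutral conjugated product should supply a strong driving force. It reasoned that the transition state should then still look a good deal like the reactant. On the lengths, the forecaster expected the forming bond to be long and the breaking bond to be the shorter of the two. The forecaster concluded that the breaking bond would be further along than the forming one by change in bond order. On the energy, the forecaster argued that a methyl group held between two partial carbon-carbon bonds in a small ring should be costly. It thought that the nucleophilic carbon and the driving force should hold the barrier well below that of an unassisted methyl shift.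

Now the geometry of the saddle point. The calculation gives this comparison of the two partial bonds: C8-C2 at the transition state, 2.18 Å, is longer than C8-C3, 2.09 Å. For the forming bond, the blind forecast of 2.20 Å for C8-C2 at the transition state came out 0.02 Å too long, which counts as a hit. For the breaking bond, the forecast of 2.02 Å for C8-C3 came out 0.07 Å too short, which counts as a hit.

How far has each bond come? A word on terms: by bond order is meant the Wiberg bond order in the IAO basis, by charge the IAO charge, at B3LYP-D3(BJ)/def2-SVP on the data set's geometries. The calculation finds a C8-C2 bond order of 0.40 at the transition state and a C8-C3 bond order of 0.50. As shares of the change, C8-C2 has made 39% of its change in bond order, and C8-C3 has made 50% of its change in bond order. The blind forecast that C8-C3 would be further along than C8-C2 at the transition state has the numbers leaning in its favour: they put C8-C3 ahead, though not by enough on every measure for a firm call. The two bonds of the nitrogen chain show a C3-N6 bond order of 1.33 at the transition state and an N5-N6 bond order of 1.38. As to where the transition state stands between the two sides, the saddle point is central.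

Only now the energies, with their convention: what follows is electronic energy at B3LYP-D3/TZVP in the gas phase wherever nothing else is named, with each barrier counted from the reactant as the data set optimised it on its own. The energies are the RGD1 data set's own, at B3LYP-D3/TZVP; the set assigned the saddle point to this reaction with a trained classifier and reports no path followed from it at a DFT level; bond orders and charges are ours, at B3LYP-D3(BJ)/def2-SVP on the data set's geometries. For the methyl shift the calculation gives a 48.3 kcal/mol barrier in electronic energy at B3LYP-D3/TZVP in the gas phase (above the reactant as the data set optimised it on its own). Held against that number, the blind forecast of 28.0 kcal/mol for the barrier in electronic energy at B3LYP-D3/TZVP in the gas phase (above the reactant as the data set optimised it on its own) came out 20.3 kcal/mol too low. For the two sides the calculation gives a reaction energy of -39.4 kcal/mol in electronic energy at B3LYP-D3/TZVP in the gas phase (between the molecules of the two sides, each as the data set optimised it on its own). The way back from the product has a reverse barrier of 87.6 kcal/mol in electronic energy at B3LYP-D3/TZVP in the gas phase (above the product as the data set optimised it on its own).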